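`CCC(=O)[C:9]1=[CH:7][O:8][C:6]1(C)C>>CCC(=O)[C:9]([CH:7]=[O:8])=[C:6](C)C`

`C[C:6]1(C)[O:8][CH:7]=[C:9]1c1cccc(Cl)c1>>C[C:6](C)=[C:9](c1cccc(Cl)c1)[CH:7]=[O:8]`

The two reactions drawn here belong to one class: read from left to right, each is a four-electron ring opening of a 2H-oxete.

Both reactants contain a four-membered ring of one oxygen and three carbons, with two methyl groups on one ring carbon and a double bond between the other two. Around the ring the atoms run O8, C7, C9, C6; C7 bears a hydrogen and C6 bears the two methyl groups. In each reaction the single bond O8-C6 breaks and the ring opens, and atoms that are apart in the reactant stay apart. O8-C7 rises to a double bond, C9-C6 rises to a double bond, and C7-C9 drops to a single bond. The one group that differs between the members sits on C9, a ring atom with both of its ring bonds changing, bonded directly to C6, one end of the bond that breaks. In the propanoyl member, C9 bears a ketone carbonyl carrying an ethyl chain. In the 3-chlorophenyl member, C9 bears a benzene ring with chlorine meta to the point of attachment. Each product is an open-chain unsaturated aldehyde: C7 and O8 make up the aldehyde group on C9, and C6 keeps its two methyl groups. The varied group stays on C9 in both products.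

Every barrier below is an electronic energy at B3LYP-D3(BJ)/def2-SVP; the zero of both barriers is the reactant at its lowest located minimum; a gap is called only where it is larger than 1.0 kcal/mol; both media use one set of geometries, optimised in the gas phase. The propanoyl member comes to a barrier of 19.7 kcal/mol in the gas phase, the 3-chlorophenyl member to one of 24.3 kcal/mol, a gap of 4.6 kcal/mol with the propanoyl member as the lower. In a conductor-like polarizable continuum model of toluene one finds a barrier of 18.7 kcal/mol for the propanoyl member and of 23.2 kcal/mol for the 3-chlorophenyl member: the propanoyl member has the lower barrier, by 4.5 kcal/mol. The barriers move by -1.0 kcal/mol for the propanoyl member and by -1.1 kcal/mol for the 3-chlorophenyl member between the gas phase and the conductor-like model of toluene; taken as the 3-chlorophenyl member's barrier less the propanoyl member's, the gap is +4.6 kcal/mol in the gas phase and +4.5 kcal/mol in the conductor-like model of toluene, a move of 0.1 kcal/mol. With 368 pairs of 264 reactions of this class counted, the sizes of the moves have these medians: 1.0 kcal/mol for a barrier, 0.2 kcal/mol for a gap; for eight of ten gaps the move is 0.5 kcal/mol or less; the order that is called in the gas phase, in 296 pairs, stands in the conductor-like model of toluene in 289, is turned round in none and is too close to call in 7; this pair is one of those counted. Where a further pair of the class comes in, what the gap is in the gas phase serves as the estimate in the conductor-like model of toluene, and eight of ten stay within 0.5 kcal/mol of that; a single barrier is another matter: its median move, 1.0 kcal/mol, is at least twice the gap's, 0.2 kcal/mol; these numbers leave aside how near the continuum model comes to the truth. Worked on this pair: a move of 0.1 kcal/mol, within the allowance of 0.5 kcal/mol; the order of the two holds, with the propanoyl member the lower in the gas phase as in the conductor-like model of toluene.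

How often such an estimate holds was counted on some computed cases of the class; for further cases it may hold less often.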